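`N#Cc1cccc([C:8]#[N+:9][CH2-:2])c1.CN(C)C(=O)[C:7]#[N:4]`

C8 of the nitrile ylide bears a benzene ring, C2 bears two hydrogens, and C7 of the partner bears the carbonyl carbon of a dimethylamide group, in the reaction `N#Cc1cccc([C:8]#[N+:9][CH2-:2])c1.CN(C)C(=O)[C:7]#[N:4]>>CN(C)C(=O)[C:7]1=[N:4][CH2:2][N:9]=[C:8]1c1cccc(C#N)c1`. As drawn, from left to right, this step is a 1,3-dipolar cycloaddition of a nitrile ylide to a cyano group. One reactant is the nitrile ylide, in which N9 stands between C8 and C2, joined to C8 by a triple bond and to C2 by a single bond. N9 carries a formal positive charge and C2 a formal negative charge. The benzene ring of this molecule has a cyano group of its own, meta to C8. In the other reactant, the carbonyl carbon has three partners: its oxygen, a nitrogen with two methyl groups, and C7 of the cyano group. C7 is triply bonded to N4, and N4 is terminal, with no substituent. The product is one molecule built on a five-membered ring that holds two nitrogen atoms. Two bonds form: C8-C7 joins the carbon bearing the benzene ring to the carbon bearing the carbonyl group, and C2-N4 joins the methylene carbon to the nitrogen of the former cyano group. No bond is drawn as broken outright. C7-N4 drops to a double bond, and the triple bond of the ylide is a double bond in the product. The formal charges on N9 and C2 are gone from the product, where C2 lies between the two ring nitrogens, N4 and N9. Electronic energies in the gas phase are used throughout; one set of geometries, optimised at B3LYP-D3(BJ)/def2-SVP, serves both levels; a reaction energy is the difference between the separate, relaxed molecules of the two sides. This step's reaction energy reads -64.7 kcal/mol at B3LYP-D3(BJ)/def2-SVP and -58.5 kcal/mol at B3LYP-D3(BJ)/def2-TZVP; that is a shift of +6.2 kcal/mol. For this class (54 counted steps), the median shift is +6.1 kcal/mol, with eight of ten between +5.5 kcal/mol and +6.6 kcal/mol; among those counted, this step lies inside that span. For a further step of this class, add 6.1 kcal/mol to the value at B3LYP-D3(BJ)/def2-SVP, and the result estimates that step's reaction energy at B3LYP-D3(BJ)/def2-TZVP, usually to within 0.6 kcal/mol (how far that span reaches from its median); that margin is on the change of level alone. Applied to this step, the rule turns -64.7 kcal/mol into -58.6 kcal/mol (plus 6.1 kcal/mol); at B3LYP-D3(BJ)/def2-TZVP the calculation gives -58.5 kcal/mol; the difference, 0.1 kcal/mol, is inside the margin; taken over unchanged, the value at B3LYP-D3(BJ)/def2-SVP would lie 6.2 kcal/mol from the one at B3LYP-D3(BJ)/def2-TZVP.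

How often such an estimate holds was counted on some computed cases of the class; for further cases it may hold less often.

For steps of this kind the more reliable ωB97M-V/def2-TZVP puts the reaction energy about 9 kcal/mol lower than B3LYP-D3(BJ)/def2-TZVP does, which would make it about -68 kcal/mol for this step.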